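Notes for later, on this step: `c1cc(F)cc2c(c[nH]c12)C[C@]1([C@@H:9](CC[C@H]2C1=CCC[C@@]2(C(OC)=O)C)C)C.c12C(=O)[N:4](C(c1cccc2)=O)[O:8]>>c1(F)ccc2c(c1)c(c[nH]2)C[C@]1([C:9](C)CC[C@H]2C1=CCC[C@@]2(C(OC)=O)C)C.c1c2c(C(=O)[N:4](C2=O)[OH:8])ccc1`.

The forecaster thought that the radical oxygen of the phthalimide oxyl would pull H9 off C9 and leave a tertiary alkyl radical beside the neutral hydroxy imide. The forecaster saw the drawings, the bonds that change, the method and what was asked, but no number. It reasoned that C9 was an unactivated ring methine and not allylic. It thought that the radical at C9 would draw stabilisation only from its alkyl neighbours. The forecaster judged the indolylmethyl arm and the ester group too remote to delocalise the spin.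

The forecaster argued that the oxygen-hydrogen bond of the hydroxy imide would be weaker than a tertiary carbon-hydrogen bond. It inferred a moderately late transition state from that. It pictured H9 somewhat past the centre between C9 and O8. The forecaster expected C9-H9 to be stretched and H9-O8 to be slightly shorter than that stretched bond.

For the height, the forecaster reasoned that charge flowing out of the tertiary centre toward the electrophilic oxyl would help the barrier. It thought that the neighbouring quaternary carbon with its indolylmethyl arm would cost a little at the approach to C9. The forecaster expected the loss of stretching zero-point energy to lower the barrier. It also expected the tightening of the soft modes to raise the barrier by a similar or larger amount.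

As drawn, C9-H9 breaks and H9-O8 forms, while N4 stays bonded to O8 in both partners. The drawing shows a hydrogen atom transfer to the phthalimide N-oxyl radical.

Energies next: gas-phase free energy (Grimme's treatment of low modes, 298 K, 1 atm) is meant, counted from the two partners' complex. The neural network potential OrbMol v2 yielded the geometries and energies. The potential approximates ωB97M-V with def2-TZVPD. A small network taught on similar steps at the potential's target DFT level corrected the electronic energies.

For the step as a whole the computation shows a reaction energy of 2.5 kcal/mol between the path's two minima, with the products still together as one complex. The climb comes out as an activation barrier of 22.2 kcal/mol. The blind guess of 15.0 kcal/mol for the barrier lay 7.2 kcal/mol too low. The start is one located arrangement of the partners, in one conformer, which need not be the lowest.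

Now the geometry, beginning at the radical oxygen, with N4-O8 measuring 1.26 Å at the path's reactant end, N4-O8 at 1.33 Å in the transition structure and N4-O8 at 1.36 Å at the path's end.

On the carbon side there is C9-H9 at 1.10 Å at the reactant end of the path, then C9-H9 at 1.32 Å in the transition structure. The forecast of 1.31 Å for C9-H9 lay 0.01 Å too short.

The oxygen side has an H9-O8 separation of 0.98 Å at the path's end, then H9-O8 at 1.25 Å at the saddle point. The forecast of 1.20 Å for H9-O8 proved 0.05 Å too short. The drawing leaves out a hydrogen bond from the former H9 to a carbonyl oxygen, present at the end. A hydrogen bond that is not drawn joins a hydrogen on nitrogen that stays on its atom to a carbonyl oxygen (two bonds from N4) at the end. The thermal terms were taken from the uncorrected potential.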